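`Br[c:2]1[cH:8][cH:3]o[cH:9]1.COC(=O)[C:7](Br)=[CH2:6]>>COC(=O)[C@@:7]1(Br)[C@@H:3]2O[C@@H:9]([C:2](Br)=[CH:8]2)[CH2:6]1`

`Br[c:2]1[cH:8][cH:3]o[cH:9]1.COC(=O)[C:7](F)=[CH2:6]>>COC(=O)[C@@:7]1(F)[C@@H:3]2O[C@@H:9]([C:2](Br)=[CH:8]2)[CH2:6]1`

Taken from left to right as drawn, the one reaction is a Diels-Alder reaction and so is the other.

The bromo member and the fluoro member both start from the same furan ring, with bromine on C2, and both pair it with an alkene in which C7 is double-bonded to a bare methylene end, C6, and carries a methyl ester group. In the bromo member, C7 of this alkene also carries bromine; in the fluoro member, it carries fluorine. Each left-hand side is therefore two molecules, and each right-hand side is one: a six-membered carbon ring running C3, C7, C6, C9, C2, C8, with the furan oxygen as a bridge between C3 and C9.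

Two bonds form in both reactions: C3-C7 and C9-C6. C3-C8 drops to a single bond, C2-C9 drops to a single bond, and C7-C6 drops to a single bond. C8-C2 rises to a double bond.

The one group that is changed is the halogen on C7: bromine in the bromo member, fluorine in the fluoro member. On the left-hand side it sits directly on an alkene carbon whose bonds change. On the right-hand side it sits directly on the ring carbon that has gained the bond to C3, next to C6.

The same structures, optimised at B3LYP-D3(BJ)/def2-SVP, are used for both kinds of energy, and the harmonic frequencies come from that level; what is compared throughout is the reaction energy at B3LYP-D3(BJ)/def2-SVP in the gas phase; a difference of 1.0 kcal/mol or less is too close to call; above that, the lower reaction energy is the more negative or less positive one; one definition serves both members: right-hand side less left-hand side, taken between the separate, relaxed molecules of the two sides; the conditions behind a free energy are an ideal gas at 1 atm for each molecule, and 298.15 K; both reactions join two molecules into one; the entropy lost with the free motion of two molecules enters only the free energy, with a plus sign.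

For the reaction energy in electronic energy the calculation returns -14.0 kcal/mol for the bromo member and -11.6 kcal/mol for the fluoro member; the two differ by 2.4 kcal/mol, with the bromo member the lower.

In free energy the bromo member shows a reaction energy of 3.4 kcal/mol, the fluoro member one of 5.3 kcal/mol; the two differ by 1.9 kcal/mol, with the bromo member the lower.

Run the fluoro member's reaction forwards and the bromo member's backwards, on paper: the energy of that exchange is the fluoro member's reaction energy less the bromo member's.

The bromo member's reaction energy shifts by +17.4 kcal/mol between electronic energy and free energy; the fluoro member's shifts by +16.9 kcal/mol; the difference reads +2.4 kcal/mol in electronic energy and +1.9 kcal/mol in free energy and so changes by 0.5 kcal/mol.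

For this class the count runs over 3,577 pairs, which draw on 3,821 reactions: this change of the kind of energy shifts a reaction energy by 18.9 kcal/mol and the difference within a pair by 0.4 kcal/mol, median sizes; in eight pairs out of ten the difference changes by at most 0.8 kcal/mol; a lower member is named in electronic energy in 2,301 pairs; in free energy that member stays lower in 2,071, gives way in none, and the call is too close in 230; that count includes this pair.

Given a further pair from this class, the difference in electronic energy is kept as the estimate in free energy, with 0.8 kcal/mol either way covering eight cases out of ten; the ranking is kept in 2,071 of 2,301 ranked pairs; single reaction energies are shifted at least twice as much, 18.9 kcal/mol against 0.4 kcal/mol in the median; what is measured is the change of the kind of energy, not the error of the harmonic treatment.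

The rule, applied to this pair, misses by 0.5 kcal/mol, within the 0.8 kcal/mol allowed; and the bromo member keeps the lower reaction energy from electronic energy to free energy.

How often such an estimate holds was counted on some computed cases of the class; for further cases it may hold less often.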